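`[CH2:5]=[CH:3][CH:8]=[CH2:6].c1coc(C[CH:4]=[O:2])c1`

One position varies in this series: the group on C6, an end carbon of the diene. Seven groups are tried there: hydrogen, acetyl, methyl, methylsulfonyl, bromo, chloro and trifluoromethyl. The partner is one aldehyde throughout, `[O:2]=[CH:4]Cc1ccco1`, with a methylene link between its carbonyl carbon C4 and a furan ring.

What do all seven members share? The hydrogen member shows it as a drawn reaction: `[CH2:5]=[CH:3][CH:8]=[CH2:6].c1coc(C[CH:4]=[O:2])c1>>c1coc(C[C@@H:4]2[CH2:5][CH:3]=[CH:8][CH2:6][O:2]2)c1`. Two bonds form, C5-C4 and C6-O2. The carbonyl bond C4-O2 drops to a single bond, C5-C3 and C8-C6 drop to single bonds, and C3-C8 rises to a double bond. The reacting atoms form a ring of six atoms at the transition state, and O2 ends up as a ring member of the product, `C1=CC[C@@H](Cc2ccco2)OC1`.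

Where does the varied group sit relative to all this? It stands directly on a reacting atom. The methyl diene `C/[CH:6]=[CH:8]/[CH:3]=[CH2:5]` and the chloro diene `Cl/[CH:6]=[CH:8]/[CH:3]=[CH2:5]` show it: C6 bears the group, and C5 stays a methylene end in every member. In the product of the chloro member, `Cl[C@H:6]1[CH:8]=[CH:3][CH2:5][C@@H:4](Cc2ccco2)[O:2]1`, C6 carries the chloro group and O2, while C4 carries the side chain with the furan ring. By the atom that joins the group to C6, the members fall into four sets: hydrogen by itself; a carbon in acetyl, methyl and trifluoromethyl; sulfur in methylsulfonyl; a halogen in bromo and chloro.

How high is the climb for each group? For the climb itself, unless something else is named, barriers are counted from the separated molecules and given in electronic energy, in the gas phase, at ωB97M-V/def2-TZVP//B3LYP-D3(BJ)/def2-SVP. In the calculation, the lowest barrier in electronic energy above the separated molecules at ωB97M-V/def2-TZVP//B3LYP-D3(BJ)/def2-SVP in the gas phase in the series is 20.3 kcal/mol, for the methyl member. At the other side, the highest barrier in electronic energy above the separated molecules at ωB97M-V/def2-TZVP//B3LYP-D3(BJ)/def2-SVP in the gas phase in the series is 24.5 kcal/mol, for the trifluoromethyl member. Two pairs of members stand side by side. The barrier in electronic energy above the separated molecules at ωB97M-V/def2-TZVP//B3LYP-D3(BJ)/def2-SVP in the gas phase for the hydrogen member, 23.2 kcal/mol, and that for the acetyl member, 23.0 kcal/mol, are about the same. The barrier in electronic energy above the separated molecules at ωB97M-V/def2-TZVP//B3LYP-D3(BJ)/def2-SVP in the gas phase for the methylsulfonyl member, 22.7 kcal/mol, and that for the bromo member, 22.4 kcal/mol, are about the same. The calculation adds a barrier for the chloro member of 22.0 kcal/mol in electronic energy above the separated molecules at ωB97M-V/def2-TZVP//B3LYP-D3(BJ)/def2-SVP in the gas phase.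

Which quantity changes from member to member along with that climb? Take the two new distances in the forming ring. The optimised structures have C5-C4 at 2.03 Å and C6-O2 at 2.04 Å at the transition state of the hydrogen member and C5-C4 at 2.03 Å and C6-O2 at 2.02 Å at the transition state of the trifluoromethyl member. Among the groups on C6 in the other sets, the structures have C5-C4 at 1.97 Å and C6-O2 at 2.13 Å at the transition state of the methyl member, C5-C4 at 1.96 Å and C6-O2 at 2.11 Å at the transition state of the acetyl member and C5-C4 at 1.95 Å and C6-O2 at 2.12 Å at the transition state of the methylsulfonyl member. Then come C5-C4 at 1.93 Å and C6-O2 at 2.15 Å at the transition state of the chloro member and C5-C4 at 1.93 Å and C6-O2 at 2.15 Å at the transition state of the bromo member.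

Do the C5-C4 distances go along with the barrier here?

Among the seven members, in seven of the nine pairs that differ in both, the lower barrier in electronic energy above the separated molecules at ωB97M-V/def2-TZVP//B3LYP-D3(BJ)/def2-SVP in the gas phase goes with the shorter C5-C4 distance at the transition state, in the other two with the longer; in three further pairs the barrier differs though that distance does not.

Now the other new bond, C6-O2.

Among the seven members, in every pair that differs in both, the lower barrier in electronic energy above the separated molecules at ωB97M-V/def2-TZVP//B3LYP-D3(BJ)/def2-SVP in the gas phase goes with the longer C6-O2 distance at the transition state; in five further pairs the barrier differs though that distance does not.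

How far has each new bond come in bond order at the saddle point? Here the bond orders are of Wiberg's kind, in the IAO basis, at B3LYP-D3(BJ)/def2-SVP. Start with hydrogen: C5-C4 has made 48% of its change in bond order at the transition state of the hydrogen member, and C6-O2 has made 36% of its change in bond order. With trifluoromethyl on C6, C5-C4 has made 48% of its change in bond order at the transition state of the trifluoromethyl member, and C6-O2 has made 36% of its change in bond order. Among the other groups joined through carbon, C5-C4 is further along than C6-O2 at the transition state of the methyl member, and at the transition state of the acetyl member, C6-O2 is less advanced than C5-C4. For the group joined through sulfur, at the transition state of the methylsulfonyl member, C5-C4 is further along than C6-O2. For the halogens, C5-C4 has made 53% of its change in bond order at the transition state of the chloro member, and C6-O2 has made 26% of its change in bond order. Next, C5-C4 has made 53% of its change in bond order at the transition state of the bromo member, and C6-O2 has made 26% of its change in bond order.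

Where on the path do these transition states stand? In the halogen set, the transition state of the chloro member is early, and the transition state of the bromo member is early. For two of the others, the transition state of the hydrogen member is central, and the transition state of the trifluoromethyl member is central.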